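`C[C@H:7]1[CH2:9][C:4](c2ccc(C(F)(F)F)cc2)=[N:2]1`

The bonds to keep an eye on are C9-C7, C9-C4, N2-C7 and C4-N2, all four in the ring on the left of this reaction: `C[C@H:7]1[CH2:9][C:4](c2ccc(C(F)(F)F)cc2)=[N:2]1>>C/[CH:7]=[N:2]\[C:4](c1ccc(C(F)(F)F)cc1)=[CH2:9]`. As drawn, from left to right, this step is a four-electron ring opening of a 1-azetine.

On the left sits a four-membered ring of three carbons and one nitrogen. N2 is joined to C4 by a double bond and to C7 by a single bond, and C9 is the ring methylene that links C4 and C7. C7 carries a methyl group and one hydrogen, and it is the stereocentre of the molecule, drawn with a defined configuration. C4 carries the aryl ring, a phenyl group with a trifluoromethyl group para to the point of attachment. C9 carries two hydrogens, and N2 carries none. The molecule is neutral, and there is one molecule on each side of the arrow.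

Across the arrow, C9-C7 breaks and the ring opens there. C9-C4 rises to a double bond: C9 is now a terminal methylene on C4, and C4 keeps the aryl ring. N2-C7 rises to a double bond: C7 is now an imine carbon with its methyl group and its hydrogen, and the stereocentre is gone. C4-N2 drops to a single bond, and N2 now bridges the two double bonds of an open chain that runs C9, C4, N2, C7. The methyl group on C7 and the C4 carbon on N2 are drawn on the same side of the N2-C7 double bond. Every hydrogen stays on the atom that carried it on the left.

Counted from the reactant at its lowest located minimum; in this class one molecule passes through the saddle point; all at B3LYP-D3(BJ)/def2-SVP in the gas phase, the geometries and harmonic frequencies too. Added here is the change in zero-point energy, the energy that a molecule's vibrations keep even at absolute zero. A correction of -1.7 kcal/mol leads from 38.1 kcal/mol in electronic energy to 36.4 kcal/mol with zero-point energy. In the 329 reactions counted for this class the median correction is -1.8 kcal/mol, four in five from -2.1 kcal/mol to -1.5 kcal/mol. What to try on a further reaction of the class: take off 1.8 kcal/mol, allow a margin of 0.3 kcal/mol; at least four cases in five stayed inside that. What the median correction gives here, 36.3 kcal/mol, misses the computed 36.4 kcal/mol by 0.1 kcal/mol: inside the margin.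

How often such an estimate holds was counted on some computed cases of the class; for further cases it may hold less often.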